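A cyanomethyl group sits on the carbon end of `N#CC[C:8]#[N+:1][S-:9]`, a para-chlorophenyl group sits on the nitrogen of `C/[CH:2]=[N:7]/c1ccc(Cl)cc1`, and a methyl group sits on the carbon of that same molecule; the product side is `C[C@@H:2]1[S:9][N:1]=[C:8](CC#N)[N:7]1c1ccc(Cl)cc1`. As drawn, from left to right, this step is a 1,3-dipolar cycloaddition of a nitrile sulfide to an imine. The reacting unit of the nitrile sulfide is the run of C8, N1 and S9: the drawing has a triple bond between C8 and N1, a formal positive charge on N1 and a formal negative charge on S9. The imine reacts at its double bond between C2 and N7. The product is a single molecule without formal charges, built round a five-membered ring of one sulfur, two nitrogen and two carbon atoms. Two bonds are new on the product side. C8-N7 forms between the carbon that bears the cyanomethyl group and the nitrogen that bears the para-chlorophenyl group, and S9-C2 forms between the terminal sulfur and the carbon that bears the methyl group. C8-N1 drops to a double bond and N7-C2 drops to a single bond. S9, the terminal atom of the nitrile sulfide, is a ring atom on the product side. C2 is a stereocentre in the product, and the drawing gives one of its two configurations. Energies, geometries and harmonic frequencies alike come from B3LYP-D3(BJ)/def2-SVP, gas phase; in this class two molecules become one; each reaction energy is the difference between the separate, relaxed molecules of the two sides: what the product side has, less what the reactant side has; each species counts as an ideal gas at 1 atm, 298.15 K. For this step the calculation gives a reaction energy of -46.9 kcal/mol in electronic energy and of -29.5 kcal/mol in free energy: its correction is +17.4 kcal/mol. +14.6 kcal/mol is the entropy term by itself: two freely moving molecules have become one, which trades translation and rotation for vibration; the rest of the correction, +2.8 kcal/mol, is zero-point energy and thermal enthalpy. Taking every class together, over 22,021 computed steps in which two molecules become one, none larger than 28 non-hydrogen atoms, the corrections have their median at +18.1 kcal/mol; +16.1 kcal/mol to +19.7 kcal/mol holds four in five; a step of an unknown class can go by this: add 18.1 kcal/mol to its electronic reaction energy, give or take 2.0 kcal/mol. The margin is too narrow for some kinds of joining, though, whose correction is only about 15 kcal/mol. The 69 steps counted for this class have their median correction at +17.5 kcal/mol, and four in five of the corrections lie between +15.9 kcal/mol and +18.8 kcal/mol; this step lies inside that range. Knowing the class sharpens the estimate: add 17.5 kcal/mol to the electronic reaction energy of a further step to reach the one in free energy, margin 1.6 kcal/mol, that range's farthest reach from its median; a margin here is on the correction alone, not on the reaction energy's own accuracy. On this step the coarser rule gives -28.8 kcal/mol against -29.5 kcal/mol computed: 0.7 kcal/mol apart, inside the coarser rule's margin of 2.0 kcal/mol. With the class's median instead, -46.9 kcal/mol plus 17.5 kcal/mol makes -29.4 kcal/mol, 0.1 kcal/mol away from the computed -29.5 kcal/mol, inside the class's margin of 1.6 kcal/mol; on this step the class's rule is the closer of the two.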